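Which bonds change in the step `C[C:9](C)([S@@+:6](c1ccco1)[CH2-:8])[CH3:1]>>c1coc([S:6][CH3:8])c1.C[C:9](C)=[CH2:1]`, and how large is the correction to its reaction energy? Bond H1-C8 has to be made, and bonds H1-C1 and C9-S6 have to be broken. The step drawn here, read from left to right, is an alpha',beta elimination of a free sulfonium ylide over five centres, the ylide carbon taking the beta hydrogen, giving an alkene and a sulfide.

The left side holds one neutral molecule, `[CH2-:8][S@+:6](c1ccco1)[C:9](C)(C)[CH3:1]`, with a formal positive charge on S6 and a formal negative charge on C8. C8 is a methylene carbon on S6. A furan ring stands on S6 through the ring carbon next to the ring oxygen, and S6 is drawn as a stereocentre with a defined configuration. The tert-butyl group on S6 is joined through its quaternary carbon C9; C1 is one of its three methyl carbons, and H1 is one of the hydrogens on C1.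

The right side holds two neutral molecules. One is the sulfide `[CH3:8][S:6]c1ccco1`, in which S6 bears no formal charge and C8, now holding the former H1, is a methyl carbon with no formal charge. S6 has lost its stereocentre label as well, with two groups left on it. The other is the alkene `[CH2:1]=[C:9](C)C`, isobutene, in which C1-C9 rises to a double bond. C1 is its terminal methylene carbon.

Everything here is at B3LYP-D3(BJ)/def2-SVP in the gas phase, the geometries and harmonic frequencies too; in this class one molecule becomes two; for both reaction energies the reactant side's energy is taken off the product side's: a difference between the separate, relaxed molecules of the two sides. For this step the calculation gives a reaction energy of -32.8 kcal/mol in electronic energy and of -33.8 kcal/mol with zero-point energy: its correction is -1.0 kcal/mol. Every vibration keeps some energy even at absolute zero, its zero-point energy; two molecules made from one have fewer vibrations together than the one had. For the 8,144 computed steps of whatever class in which one molecule becomes two, the largest with 24 non-hydrogen atoms, the median correction is -3.8 kcal/mol, four in five from -5.0 kcal/mol to -2.4 kcal/mol; without a class to go by, the estimate is the electronic reaction energy less 3.8 kcal/mol, give or take 1.4 kcal/mol. Set apart as this class, 50 counted steps show a median correction of -1.2 kcal/mol, with -1.7 kcal/mol to -1.0 kcal/mol for four in five; this step's own correction lies at the upper end of that range. For a further step of the class: take 1.2 kcal/mol off its electronic reaction energy to obtain the one with zero-point energy; margin 0.5 kcal/mol, as far as that range reaches from the median; a margin here is on the correction alone, not on the reaction energy's own accuracy. On this step, by the count of molecules alone, -32.8 kcal/mol less 3.8 kcal/mol gives -36.6 kcal/mol, 2.8 kcal/mol from the computed -33.8 kcal/mol: outside the count's margin of 1.4 kcal/mol. By the class's rule the estimate is -32.8 kcal/mol less 1.2 kcal/mol, or -34.0 kcal/mol: a gap of 0.2 kcal/mol to the computed -33.8 kcal/mol, inside that rule's margin of 0.5 kcal/mol; of the two the class's rule lands nearer.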